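Let us write the step on the board as drawn: `C/[C:6](C1OCCO1)=[S+:7]\[O-:2].FC(F)(F)[CH:3]=[CH2:9]>>C[C@:6]1(C2OCCO2)[S:7][O:2][C@H:3](C(F)(F)F)[CH2:9]1`. Two bonds have to be made: C6-C9 forms between the sulfine carbon and the methylene end of the alkene, and O2-C3 forms between the sulfine oxygen and the carbon that bears the trifluoromethyl group. No bond breaks outright, yet two drawn double bonds are used up: C6-S7 drops to a single bond, and C9-C3 drops to a single bond. C6 also carries a methyl group and a ring with two oxygens.

As drawn, from left to right, this step is a 1,3-dipolar cycloaddition of a sulfine (a thiocarbonyl oxide) to an alkene.

The transition state is exo, and its reacting atoms form a ring of five atoms: C6, S7, O2, C3 and C9. We take the saddle point and the minima on both sides as optimised at B3LYP-D3(BJ)/def2-SVP, and every other level on our list is a single point on those structures. How high does that saddle point stand above the starting molecules? How much energy lies between the two sides? And how far do those two numbers differ when we change the level and keep the structures?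

Barriers are counted from the separated molecules; unless something else is named they are given in electronic energy, in the gas phase, at B3LYP-D3(BJ)/def2-SVP. For the climb to the saddle point the calculation gives an 11.5 kcal/mol barrier in electronic energy above the separated molecules at B3LYP-D3(BJ)/def2-SVP in the gas phase. Across the whole step we have a reaction energy of -46.0 kcal/mol in electronic energy between the separate, relaxed molecules of the two sides at B3LYP-D3(BJ)/def2-SVP in the gas phase.

Now we change the level and keep every structure. Two names on our list share a functional and differ in basis set, so we take them as a pair. The saddle point now carries a 14.3 kcal/mol barrier in electronic energy above the separated molecules at M06-2X/6-31G(d)//B3LYP-D3(BJ)/def2-SVP in the gas phase. Over the step as a whole we write a reaction energy of -54.2 kcal/mol in electronic energy between the separate, relaxed molecules of the two sides at M06-2X/6-31G(d)//B3LYP-D3(BJ)/def2-SVP in the gas phase. Set against B3LYP-D3(BJ)/def2-SVP, M06-2X/6-31G(d)//B3LYP-D3(BJ)/def2-SVP raises the barrier, counted from the separated molecules, by 2.8 kcal/mol, both in electronic energy in the gas phase.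

We keep that functional and change the basis set. The second of the pair brings a 23.5 kcal/mol barrier in electronic energy above the separated molecules at M06-2X/def2-TZVP//B3LYP-D3(BJ)/def2-SVP in the gas phase. Beside it on the board goes a reaction energy of -38.2 kcal/mol in electronic energy between the separate, relaxed molecules of the two sides at M06-2X/def2-TZVP//B3LYP-D3(BJ)/def2-SVP in the gas phase. On the barrier itself, set against B3LYP-D3(BJ)/def2-SVP, M06-2X/def2-TZVP//B3LYP-D3(BJ)/def2-SVP raises the barrier, counted from the separated molecules, by 11.9 kcal/mol, both in electronic energy in the gas phase.

We hold that basis set and turn to another functional. Here the saddle point carries a 20.5 kcal/mol barrier in electronic energy above the separated molecules at PBE0-D3(BJ)/def2-TZVP//B3LYP-D3(BJ)/def2-SVP in the gas phase. For the two sides of the step we note a reaction energy of -36.0 kcal/mol in electronic energy between the separate, relaxed molecules of the two sides at PBE0-D3(BJ)/def2-TZVP//B3LYP-D3(BJ)/def2-SVP in the gas phase. Set against B3LYP-D3(BJ)/def2-SVP, PBE0-D3(BJ)/def2-TZVP//B3LYP-D3(BJ)/def2-SVP raises the barrier, counted from the separated molecules, by 9.0 kcal/mol, both in electronic energy in the gas phase.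

Another functional on that same basis set comes next. Its single point puts a 23.3 kcal/mol barrier in electronic energy above the separated molecules at ωB97M-V/def2-TZVP//B3LYP-D3(BJ)/def2-SVP in the gas phase on the board. Underneath we write a reaction energy of -37.7 kcal/mol in electronic energy between the separate, relaxed molecules of the two sides at ωB97M-V/def2-TZVP//B3LYP-D3(BJ)/def2-SVP in the gas phase. Set against B3LYP-D3(BJ)/def2-SVP, ωB97M-V/def2-TZVP//B3LYP-D3(BJ)/def2-SVP raises the barrier, counted from the separated molecules, by 11.8 kcal/mol, both in electronic energy in the gas phase.

Our list closes with a name that has a basis set of its own. The saddle point here has a 20.5 kcal/mol barrier in electronic energy above the separated molecules at ωB97X-D/6-311+G(d,p)//B3LYP-D3(BJ)/def2-SVP in the gas phase. The step as a whole comes with a reaction energy of -43.7 kcal/mol in electronic energy between the separate, relaxed molecules of the two sides at ωB97X-D/6-311+G(d,p)//B3LYP-D3(BJ)/def2-SVP in the gas phase. Set against B3LYP-D3(BJ)/def2-SVP, ωB97X-D/6-311+G(d,p)//B3LYP-D3(BJ)/def2-SVP raises the barrier, counted from the separated molecules, by 8.9 kcal/mol, both in electronic energy in the gas phase.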